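How far along its path does the saddle point of the step below lie, how does that go with the reaction energy, within its class and from class to class, and does this step go with its class?

At the reactant end of the path, before any bond has started to change, stands the left side of this reaction: `N#Cc1cccc(-c2ccc(-[c:2]3[n:6][s:1][c:7](=O)[o:3]3)o2)c1>>N#Cc1cccc(-c2ccc([C:2]#[N+:6][S-:1])o2)c1.O=[C:7]=[O:3]`. The step drawn here, read from left to right, is a loss of carbon dioxide from a 1,3,4-oxathiazol-2-one to a nitrile sulfide.

The reactant, `N#Cc1cccc(-c2ccc(-[c:2]3[n:6][s:1][c:7](=O)[o:3]3)o2)c1`, is a chain of three rings. At one end stands a benzene ring with a cyano group, and the cyano group and the next ring are meta to each other on it. The middle ring is a furan, joined to its two neighbours through the two carbons next to the furan oxygen. The third ring is five-membered. Going round it, C2 is bonded to N6, N6 to S1, S1 to C7, C7 to O3, and O3 back to C2.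

The groups on these atoms can be read off the drawing. C2 carries the furan ring as its one substituent, so its neighbours are carbon, nitrogen and oxygen. C7 carries a carbonyl oxygen outside the ring, so its neighbours are sulfur and two oxygens. N6, S1 and O3 bear no substituent.

Two bonds break: C2-O3 and S1-C7. Each of them has one end on a ring carbon: C2 loses O3, and C7 loses S1. No bond forms between atoms that were apart. With both broken, the ring is open and its atoms have parted into two molecules. C2, N6 and S1 stay on the furan ring as `N#Cc1cccc(-c2ccc([C:2]#[N+:6][S-:1])o2)c1`, where the drawing has a positive formal charge on N6 and a negative one on S1, and C2-N6 rises to a triple bond. C7 and O3 leave with the carbonyl oxygen as `O=[C:7]=[O:3]`, and C7-O3 rises to a double bond. The furan ring, the benzene ring and the cyano group are drawn alike on both sides of the arrow.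

Counted from the minimum at the reactant end of the path, the energies are electronic, at B3LYP-D3(BJ)/def2-SVP in the gas phase; how far a bond has come is measured by the share made of its change in Wiberg bond order from end to end of the path. 35.6 kcal/mol is the barrier, +7.8 kcal/mol the reaction energy. The saddle point has C2-O3 at 2.02 Å (bond order 0.28) and S1-C7 at 2.23 Å (bond order 0.50). On the mean the two breaking bonds have come 62% of their way at the saddle point; the 44 steps of its class computed alike show a median of 62%, eight of ten between 61% and 63%: this step lies at that median. These steps split at their median reaction energy, +8.6 kcal/mol: the less uphill half has its saddle points at a median of 62%, the other half at 62%: within a point of each other: in this class the two halves do not part; this step is of the less uphill half. Its class beside two others computed alike, in the order of their median reaction energies; each gives that median and the median of how far the bonds have come at the saddle points: 45 steps of the kind an addition of a singlet carbene to an alkyne (a cyclopropene forms): -66.8 kcal/mol, 26%; 434 steps of the kind a 1,3-dipolar cycloaddition of an azide to an alkene: -21.0 kcal/mol, 35%; this step's own class, 44 steps: +8.6 kcal/mol, 62%. Over the steps of this step's class the bond in C2-O3's place is the further along at the saddle point in 100 of every 100, the one in S1-C7's place in 0; in 0 the two are level or no call can be made; in this step C2-O3 is the further along. Within one point of the median of this step's class: there lie eight of ten or more of its steps, and so much a next step of the class has to allow for. On the same geometries the more reliable ωB97M-V/def2-TZVP gives this step a barrier of 44.0 kcal/mol and a reaction energy of +18.1 kcal/mol. At ωB97M-V/def2-TZVP the median reaction energy for this step's class would be about +18 kcal/mol in place of +8.6 kcal/mol.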